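The forecaster could see no number of the calculation: no energy, no length, no bond order. It could see the drawn structures and the bonds that change. What can those alone support? The step as drawn is `[CH2:8]=[O+:9][O-:3].CC[C:6](C)=[CH2:4]>>CC[C@:6]1(C)[CH2:8][O:9][O:3][CH2:4]1`. The step drawn here, read from left to right, is a 1,3-dipolar cycloaddition of a carbonyl oxide to an alkene. Partner A is `[CH2:8]=[O+:9][O-:3]`, which bears O3, C8 and O9, and partner B is `[CH2:4]=[C:6](C)CC`, which bears C4 and C6.

Read the drawing atom by atom. C8 is joined to O9 by a double bond and O9 to O3 by a single bond; O9 carries the positive formal charge and O3 the negative one. On the alkene, C6 bears a methyl and an ethyl group and is joined by a double bond to C4, a methylene end. Two bonds form, C8-C6 and O3-C4. C8-O9 drops to a single bond, and C6-C4 drops to a single bond. The product as drawn holds a five-membered ring with two adjacent oxygens.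

From these structures the forecaster reasoned that O3 should be the nucleophilic end of the dipole and C8 its electrophilic end. It expected O3 to bond to the exposed carbon C4. The forecaster thought that C6 would be the carbon best able to stabilise positive charge, and that C8 would close onto it with a lag. That lag should leave C8-C6 the longer of the two forming bonds at the transition state. The forecaster reasoned that the two alkyl groups on C6 should raise the donor ability of the alkene, and that this should lower the barrier. It expected a very exothermic step, and it concluded that the transition state should be early. The forecaster guessed a figure for the barrier from these thoughts, and it guessed a length for each of the two forming bonds.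

Now the questions go to the calculation, and energy comes first. The level is ωB97M-V/def2-TZVP//B3LYP-D3(BJ)/def2-SVP in the gas phase and the energies are given in electronic energy, unless something else is named; a barrier is counted from the separated molecules. What separates the two ends of the step? The calculation arrives at a reaction energy in electronic energy between the separate, relaxed molecules of the two sides at ωB97M-V/def2-TZVP//B3LYP-D3(BJ)/def2-SVP in the gas phase that comes to -68.5 kcal/mol. How high is the pass between them? The climb has two starting points to ask about. From the first of them comes a 5.4 kcal/mol barrier in electronic energy above the complex of the two partners at ωB97M-V/def2-TZVP//B3LYP-D3(BJ)/def2-SVP in the gas phase. The second gives a 0.2 kcal/mol barrier in electronic energy above the separated molecules at ωB97M-V/def2-TZVP//B3LYP-D3(BJ)/def2-SVP in the gas phase. The blind forecast of 9.0 kcal/mol for the barrier in electronic energy above the separated molecules at ωB97M-V/def2-TZVP//B3LYP-D3(BJ)/def2-SVP in the gas phase came out 8.8 kcal/mol too high.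

What does each partner pay to reach the shape of the saddle point? The electronic distortion energy of partner A at B3LYP-D3(BJ)/def2-SVP in the gas phase, 4.1 kcal/mol, and that of partner B, 3.5 kcal/mol, are about the same. Set against that stands an electronic interaction energy of -10.9 kcal/mol between the two distorted partners at the transition state at B3LYP-D3(BJ)/def2-SVP in the gas phase. And which pair of frontier orbitals lies closer? The gap from the HOMO of partner A to the LUMO of partner B at B3LYP-D3(BJ)/def2-SVP, 7.2 eV, is larger than the gap from the HOMO of partner B to the LUMO of partner A at B3LYP-D3(BJ)/def2-SVP, 4.1 eV.

Next, the geometry of the saddle point, one forming bond at a time. The optimised structure has C8-C6 measuring 2.40 Å at the transition state. The forecast of 2.55 Å for C8-C6 came out 0.15 Å too long, which counts as a hit. The same structure has O3-C4 measuring 2.42 Å. The forecast of 2.15 Å for O3-C4 came out 0.27 Å too short. For scale, the ring of the product has C8-C6 measuring 1.56 Å at the product end of the path and O3-C4 measuring 1.42 Å.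

What moves as the system crosses the saddle point? The structure there has a single imaginary frequency of 222i cm-1. Of the stretching of the two forming bonds in the imaginary mode, C8-C6 makes up 63%.

The lengths leave one question open. Bond orders are Wiberg bond orders in the IAO basis and charges are IAO charges, at B3LYP-D3(BJ)/def2-SVP. What do the bonds themselves show? The two new ones stand at a bond order of 0.22 for C8-C6 at the transition state and a bond order of 0.20 for O3-C4. The two old double bonds show a bond order of 1.42 for C8-O9 and a bond order of 1.67 for C6-C4. How much of the change is that? C8-C6 stands at 22% of its change in bond order, and O3-C4 stands at 20% of its change in bond order. The two forming bonds have made 21% of their change in bond order on average. The blind forecast that the transition state would be early holds: the saddle point is early.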